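`N#C[C:5]1=[C:1](C#N)[C@H:3]2[CH2:9][CH2:11][C@@H:2]1[CH:6]=[C:8]2c1ccc(Br)cc1`

Start with what hangs where. C1 and C5 share a double bond, and each of them carries a cyano group. C6 and C8 share the other double bond; C6 has a hydrogen, and C8 carries the para-bromophenyl group. C3 and C2 are bridgeheads with one hydrogen each, and three bridges of two carbons join them: C1 and C5, C8 and C6, C9 and C11. The last of these is plain, two methylene groups with nothing else on them. C1 is a neighbour of C3 and C5 is a neighbour of C2: one cyano group stands beside each bridgehead. The aryl group stands on one side alone: C8 is a neighbour of C3, and C6 lies between C8 and C2.

The step as drawn runs `N#C[C:5]1=[C:1](C#N)[C@H:3]2[CH2:9][CH2:11][C@@H:2]1[CH:6]=[C:8]2c1ccc(Br)cc1>>N#C[c:5]1[c:1](C#N)[cH:3][c:8](-c2ccc(Br)cc2)[cH:6][cH:2]1.[CH2:9]=[CH2:11]`.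

As drawn, from left to right, this step is a retro-Diels-Alder loss of an alkene from a bicyclooctadiene to an arene.

Two bonds break, C3-C9 and C2-C11. C9-C11 rises to a double bond and leaves as ethylene, `C=C`. The carbons left in the ring, with both cyano groups and the aryl group still on them, end up as the benzene ring of `N#C[c:5]1[cH:2][cH:6][c:8](-c2ccc(Br)cc2)[cH:3][c:1]1C#N`, and C3 and C2 keep their hydrogens. What the drawing leaves open is how high the climb is and how the two breaking bonds share the work.

Throughout, energies are given in electronic energy at B3LYP-D3(BJ)/def2-SVP in the gas phase, unless something else is named, and a barrier is counted from the minimum at the reactant end of the path. Likewise, bond orders are Wiberg bond orders in the IAO basis.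

The two bonds to watch are C3-C9 and C2-C11. 3% into the stretch of the path in which the bonds change, the electronic energy at B3LYP-D3(BJ)/def2-SVP in the gas phase stands at 7.3 kcal/mol above the minimum at the reactant end of the path; C3-C9 is 1.67 Å long (bond order 0.90), C2-C11 is 1.71 Å long (0.89).

Where does the transition state lie? The transition state comes at 46% of the stretch of the path in which the bonds change.

How high does the path go? In the calculation the step has a barrier in electronic energy above the minimum at the reactant end of the path at B3LYP-D3(BJ)/def2-SVP in the gas phase that comes to 30.9 kcal/mol. Recomputed on the same geometries, the step has a barrier in electronic energy above the minimum at the reactant end of the path at ωB97M-V/def2-TZVP//B3LYP-D3(BJ)/def2-SVP in the gas phase that comes to 36.7 kcal/mol. The path runs in one stage.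

How far have the two bonds gone at the transition state? The two breaking bonds have made 52% of their change in bond order at the transition state, on average: by that measure (under 40% early, over 60% late) it is central; where it lies on the way, in per cent of the stretch, is another measure.

Do C3-C9 and C2-C11 break one after the other, or side by side? Along the path C2-C11 and C3-C9 change together.

Where does each bond reach half of its change? C3-C9 reaches half of its change at 45% of the stretch of the path in which the bonds change, and C2-C11 reaches half of its change at 43% of that stretch.

Now C3-C9 and C2-C11 beyond the transition state. 73% into the stretch of the path in which the bonds change, the electronic energy at B3LYP-D3(BJ)/def2-SVP in the gas phase stands at 23.4 kcal/mol above the minimum at the reactant end of the path; C3-C9 is 2.36 Å long (bond order 0.17), C2-C11 is 2.40 Å long (0.15).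

At 73% of that stretch the path is not yet at its end: the energy there lies 23.3 kcal/mol above the minimum at the product end of the path. The step has a 0.1 kcal/mol reaction energy in electronic energy between the minima at the two ends of the path at B3LYP-D3(BJ)/def2-SVP in the gas phase.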